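`[Rh+2:4]<-1<-2<-3<-4(<-[cH]5[cH]4[cH-]1[cH]2[cH]35)(<-[n:6]1c(cc(n(c1CCCc1ccccc1)CC)=O)-c1ccnc[cH:3]1)[O:2]C(C(C)(C)C)=[O:5]`

The organic partner, a pyrimidinone ring with a pyridine ring on the carbon beside N6, sits on Rh4 through that ring nitrogen. An ethyl group sits on the other ring nitrogen, and a phenylpropyl chain sits on the carbon between the two nitrogens. Your question was short: how large is the barrier? Here is the step: `[Rh+2:4]<-1<-2<-3<-4(<-[cH]5[cH]4[cH-]1[cH]2[cH]35)(<-[n:6]1c(cc(n(c1CCCc1ccccc1)CC)=O)-c1ccnc[cH:3]1)[O:2]C(C(C)(C)C)=[O:5]>>[Rh+2:4]<-1<-2<-3<-4<-5(<-[O:2]=C([OH:5])C(C)(C)C)(<-[cH]6[cH-]2[cH]5[cH]4[cH]63)[c:3]2c(ccnc2)-c2cc(=O)n(CC)c(CCCc3ccccc3)[n:6]12`. In kind, the step is a metalation of an aromatic carbon by rhodium, with the proton passed to a bound carboxylate. By the drawing, Rh4-C3 and H3-O5 form, and C3-H3 breaks. OrbMol v2 (a neural network potential) provided both geometries and energies. In the starting complex Rh4 bears cyclopentadienyl and pivalate. The pivalate sits on the metal through O2, and O5 is its other oxygen. At the start C3 is within reach of Rh4, a contact that is not drawn. The start is the form with one carboxylate arm free, and the cost of getting there from the chelate is left out. The whole is a singly charged cation, treated without a counterion. In the final form, C3 and N6 both sit on Rh4, and pivalic acid stays on the metal through O2.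

A forecaster was given the drawing, the type of step and a note on the start, and no number. It reasoned that the contact at C3 left the partner preorganised, with much of the cost of bringing the ring to the metal already paid, and that the new metallacycle would form with little strain, which pointed to a fairly low barrier. It judged the cationic metal strongly electrophilic, with a bare cyclopentadienyl ring donating less than a fully methylated one, and it took the electron-rich pivalate for a good internal base. It noted that C3 lay on an electron-poor pyridine ring, one carbon from the ring nitrogen, where H3 was relatively acidic and the carbon could bear developing negative charge, and it pictured an asynchronous, ionic transfer. At the transition state it saw the metal-carbon bond as nearly formed, a little longer than a finished metal-aryl bond, and the carbon-hydrogen bond as clearly stretched but still unbroken. For the overall energy, it weighed a strong metal-aryl bond, a retained pivalic acid held by its carbonyl and weak contacts for the acid's hydrogen against the loss of the anionic oxygen donor, and it settled on a slightly exothermic step.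

Now the calculation, energies first. OrbMol v2 aims to copy ωB97M-V/def2-TZVPD, and a small network taught at this level on like steps corrected its electronic energies. The figures start here. The measure is gas-phase electronic energy, from the starting minimum. The answer to your question is that the step crosses a 9.3 kcal/mol barrier. The path started from a single starting conformer. For the barrier the guess came to 11.0 kcal/mol, 1.7 kcal/mol too high. Counted from the start, the final form is 11.2 kcal/mol lower, leaving a barrier of 20.5 kcal/mol for the way back. The guess for the end minus the start, -3.0 kcal/mol, ended up 8.2 kcal/mol too high. Electronic energies include no zero-point energy, while a hydrogen moves in this step.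

Now follow the atoms. Rh4-C3 goes from 2.44 Å before the step to 2.18 Å at the saddle point and to 2.01 Å after the step. On Rh4-C3 at the saddle point the forecaster said 2.20 Å, which is 0.02 Å too long. C3-H3 is 1.08 Å before the step and 1.28 Å at the saddle. For C3-H3 at the saddle the forecast was 1.35 Å, 0.07 Å too long. H3-O5 is 1.38 Å at the transition state and 0.98 Å after the step. At the transition state the angle C3-H3-O5 comes to 167°. At the transition state Rh4-O2 is 2.07 Å; it is 2.04 Å before the step and 2.15 Å after the step. The angle O2-Rh4-C3 measures 100° in the transition state. The angle N6-Rh4-C3 is 77° in the transition state and 79° after the step. The earlier and later steps of the cycle were not computed.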